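Study note on one step, two molecules: `c1ccc([C:8]([CH:1]=[C:2]=[O:6])=[O:3])cc1.FC(F)[CH:5]=[O:9]>>FC(F)[C@@H:5]1[O:3][C:8](c2ccccc2)=[CH:1][C:2](=[O:6])[O:9]1`. On the left, `[O:6]=[C:2]=[CH:1][C:8](=[O:3])c1ccccc1` carries a phenyl ring on C8. C8 also holds O3 as a ketone oxygen and is joined to C1, which has one hydrogen. C1 is doubly bonded to C2, the ketene carbon that holds O6. The partner, `[O:9]=[CH:5]C(F)F`, is difluoroacetaldehyde: C5 bears one hydrogen and a difluoromethyl group, and O9 is its carbonyl oxygen. As drawn, from left to right, this step is a [4+2] cycloaddition of an alpha-oxoketene with a carbonyl compound to a 1,3-dioxin-4-one.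

Which atoms meet? The ketone oxygen O3 pairs with the aldehyde carbon C5, and O3-C5 is a new bond. The ketene carbon C2 pairs with the aldehyde oxygen O9, and C2-O9 is a new bond. So two bonds form, and each molecule uses two of its atoms for them: O3 and C2 on the ketene partner, C5 and O9 on the aldehyde. The chain O3, C8, C1, C2 supplies four atoms, and C5 and O9 supply the other two. Along that chain, O3-C8 drops to a single bond, C8-C1 rises to a double bond, and C1-C2 drops to a single bond. In the aldehyde, C5-O9 drops to a single bond.

The product holds a new six-membered ring with two oxygens in it. C5 now bears both ring oxygens, its hydrogen and the difluoromethyl group, and it is drawn as a stereocentre. The phenyl ring stays on C8, and C2 is now a ring carbonyl carbon holding O6 and O9.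

On geometries from B3LYP-D3(BJ)/def2-SVP throughout: electronic energies in the gas phase, with barriers from the complex of the two partners. The two molecules first bind to a complex that lies 8.8 kcal/mol below them at B3LYP-D3(BJ)/def2-SVP; the saddle point lies above that complex and 3.6 kcal/mol below the separated molecules: hence the barriers here count from the complex. The depth of the complex is no sharp number here: in a double-zeta basis close partners borrow each other's basis functions, and that lowers both the complex and the transition state by a few kcal/mol against the separated molecules. The barrier of this step: 5.2 kcal/mol at B3LYP-D3(BJ)/def2-SVP; 8.2 kcal/mol at ωB97M-V/def2-TZVP; the move, +3.0 kcal/mol. Eight of ten of the 248 steps of its class computed alike show a move between +2.1 kcal/mol and +3.8 kcal/mol, with a median of +3.2 kcal/mol: this step lies inside that span. The barrier at B3LYP-D3(BJ)/def2-SVP with the class's median added came within 1.1 kcal/mol of the barrier at ωB97M-V/def2-TZVP in eight of ten or more of these steps: allow for as much on a next step of the class. For this step too the sum came within the allowance: 8.4 kcal/mol, 0.2 kcal/mol from its barrier at ωB97M-V/def2-TZVP; with nothing added the two barriers lie 3.0 kcal/mol apart; this step is itself among the 248 steps counted.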